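Take a look at which groups sit on the reacting atoms in `C/[N+:8]([CH2-:9])=[CH:10]/[C:4](C)=[O:7].C/[CH:6]=[CH:5]\CC#N>>C[N:8]1[CH2:9][C@H:6](C)[C@H:5](CC#N)[C@H:10]1[C:4](C)=[O:7]`. On the left you find a chain of three atoms, C9, N8 and C10. N8 carries a methyl group and the formal positive charge. C9 is a methylene end with the formal negative charge. C10 carries one hydrogen and an acetyl group, whose carbonyl carbon is C4 and whose oxygen is O7. In the second partner the double bond runs between C5 and C6. C6 carries a methyl group, and C5 carries a methylene group with the cyano group on it.

The step drawn here, read from left to right, is a 1,3-dipolar cycloaddition of an azomethine ylide to an alkene.

Now lay the two sides of the drawing next to each other. C10-C5 forms and C9-C6 forms, so two new bonds appear, and C5-C6 and N8-C10 each drop to a single bond. The product as drawn has a five-membered ring with one nitrogen in it. Each substituent you have just met stays on its own atom.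

Two matters stay open for our walk along the path: the place of the transition state, and the sequence in which the new bonds change. You need two conventions for that walk. The level is B3LYP-D3(BJ)/def2-SVP in the gas phase, the energies are given in electronic energy and a barrier is counted from the complex of the two partners, unless something else is named. Also, by bond order is meant the Wiberg bond order in the IAO basis.

Start on the reactant side and look at the pairs C10 with C5 and C9 with C6. 1% into the stretch of the path in which the bonds change, the electronic energy at B3LYP-D3(BJ)/def2-SVP in the gas phase stands at 4.1 kcal/mol above the complex of the two partners; C10-C5 is 2.91 Å long (bond order 0.04), C9-C6 is 2.75 Å long (0.06).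

Where does the transition state lie? The transition state lies at 39% of the stretch of the path in which the bonds change. The climb to that point comes out as a barrier of 11.6 kcal/mol at B3LYP-D3(BJ)/def2-SVP in the gas phase, in electronic energy, above the complex of the two partners. Next to it stands a barrier of 14.4 kcal/mol at ωB97M-V/def2-TZVP//B3LYP-D3(BJ)/def2-SVP in the gas phase, in electronic energy, above the complex of the two partners.

How far have the bond changes come there? Judged by how far the bond changes have come at the transition state, 33% on average (under 40% early, over 60% late), the transition state is early; the per cent of the stretch says where it lies on the way, which is another measure. And which of the two new bonds has come further at that point? At the transition state, C10-C5 is less advanced than C9-C6.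

Do you see the two bonds change together, or one after the other? Along the path C9-C6 changes before C10-C5. On the stretch itself, C9-C6 is half changed at 43% of the stretch of the path in which the bonds change, and C10-C5 is half changed at 63% of that stretch. Along the path the bonds change in one stage.

Now turn once more to C10-C5 and C9-C6. 77% into the stretch of the path in which the bonds change, the electronic energy at B3LYP-D3(BJ)/def2-SVP in the gas phase stands at 8.8 kcal/mol below the complex of the two partners; C10-C5 is 2.08 Å long (bond order 0.64), C9-C6 is 1.60 Å long (0.92). The path goes on beyond the point at 77% of that stretch: the energy there is still 28.5 kcal/mol above the minimum at the product end of the path. The calculation gives a -37.3 kcal/mol reaction energy at B3LYP-D3(BJ)/def2-SVP in the gas phase, in electronic energy, between the minima at the two ends of the path. This step's numbers are for its endo transition state, which lies above the exo one. This step's reaction energy is better taken from ωB97M-V/def2-TZVP, which on the same geometries gives -45.8 kcal/mol.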